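`[CH2:1]=[S+:8][O-:2].C/[CH:6]=[CH:7]\c1ccncc1>>C[C@@H:6]1[O:2][S:8][CH2:1][C@@H:7]1c1ccncc1`

`[CH2:1]=[S+:8][O-:2].C/[CH:6]=[CH:7]\C(F)(F)F>>C[C@H:6]1[O:2][S:8][CH2:1][C@H:7]1C(F)(F)F`

The two reactions shown share their class: either one, taken from left to right as drawn, is a 1,3-dipolar cycloaddition of a sulfine (a thiocarbonyl oxide) to an alkene.

One swap separates the two structures: the 4-pyridyl member has a 4-pyridyl group on C7 where the trifluoromethyl member has a trifluoromethyl group. Left-hand side, both members: two separate molecules. One is the sulfine, with the methylene carbon C1 double-bonded to S8 and O2 singly bonded to S8, a formal plus charge on S8 and a formal minus charge on O2. The other is an alkene, C6 double-bonded to C7, with a methyl group on C6 and the swapped group on C7. Right-hand side, both members: one neutral molecule, a five-membered ring of C1, S8, O2, C6 and C7, closed by the C7-C1 link. New on the right: two bonds, C1-C7 and O2-C6. Gone from the left: the two double bonds, as C1-S8 drops to a single bond and C7-C6 drops to a single bond, and the formal charges on S8 and O2. The swapped group sits directly on C7 on each side, and C7 is an atom whose bonds change. In the 4-pyridyl member a carbon of the pyridyl ring is the link to C7; in the trifluoromethyl member it is the carbon bearing three fluorines.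

Either member's reaction energy is a difference between the separate, relaxed molecules of the two sides: right-hand side less left-hand side; the level B3LYP-D3(BJ)/def2-SVP and electronic energy are common to the four reaction energies; reactants and products keep their gas-phase structures, and the solvent model is applied to these in a single-point calculation; a difference of 1.0 kcal/mol or less is too close to call; above that, the lower reaction energy is the more negative or less positive one.

In the gas phase, -46.4 kcal/mol is computed as the reaction energy of the 4-pyridyl member, -48.4 kcal/mol as that of the trifluoromethyl member: the trifluoromethyl member is lower in reaction energy by 2.0 kcal/mol.

The 4-pyridyl member has a reaction energy of -43.8 kcal/mol in a conductor-like polarizable continuum model of acetonitrile, the trifluoromethyl member one of -45.3 kcal/mol; the difference comes to 1.5 kcal/mol, and the lower value belongs to the trifluoromethyl member.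

The trifluoromethyl member's reaction energy less the 4-pyridyl member's equals the energy of an exchange on paper, in which the trifluoromethyl member's reaction runs forwards and the 4-pyridyl member's backwards.

As the medium changes, the 4-pyridyl member's reaction energy shifts by +2.6 kcal/mol, the trifluoromethyl member's by +3.1 kcal/mol; that takes the difference from -2.0 kcal/mol to -1.5 kcal/mol: a change of 0.5 kcal/mol.

For this class the count runs over 480 pairs, which draw on 376 reactions: the median sizes are 3.4 kcal/mol for the shift of a reaction energy and 0.6 kcal/mol for the change of a difference; in eight pairs out of ten the change stays at 1.1 kcal/mol or less; a lower member is named in the gas phase in 374 pairs; in the conductor-like model of acetonitrile that member stays lower in 338, gives way in none, and the call is too close in 36; this pair was itself counted.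

Given a further pair from this class, estimate the difference in the conductor-like model of acetonitrile by the one in the gas phase; eight times out of ten the two lie within 1.1 kcal/mol; in 338 of the 374 ranked pairs the lower member stays the same; one reaction energy alone shifts by 3.4 kcal/mol in the median, at least double the 0.6 kcal/mol of a difference; the 1.1 kcal/mol reflects how the differences scatter, not how accurate the continuum model is.

This pair's own difference changes by 0.5 kcal/mol between the two settings, within the rule's 1.1 kcal/mol; the ranking is the same both times: the trifluoromethyl member lies lower in the gas phase and in the conductor-like model of acetonitrile.

How often such an estimate holds was counted on some computed cases of the class; for further cases it may hold less often.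

Oxidised sulfur needs a larger basis than def2-SVP. On the same geometries the more reliable ωB97M-V/def2-TZVP gives gas-phase reaction energies of -38.2 kcal/mol for the 4-pyridyl member and -38.5 kcal/mol for the trifluoromethyl member. By those values the two reaction energies are too close to rank. In acetonitrile, by the same solvent shifts as above, they become -35.6 kcal/mol for the 4-pyridyl member and -35.4 kcal/mol for the trifluoromethyl member, so there the two reaction energies are too close to rank.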